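Let us start with what is drawn on the board. The reactant is `CO[C@H]1C[O:9][C@H:4]1[CH3:1]`, a four-membered ring with one oxygen in it. C4 is a ring carbon, and it carries four different neighbours: the ring oxygen O9, the hydrogen H4, the methyl carbon C1, and the ring carbon that bears the methoxy group. So both groups that are about to leave sit on the same carbon, right beside the ring oxygen.

The products are `CO[C@H]1C[O+:9]=[C-:4]1` and methane, `[CH4:1]`. Reading one side against the other, we see that C4-H4 breaks, C4-C1 breaks, and C1-H4 forms. The hydrogen passes from C4 to the methyl carbon while that methyl carbon leaves C4. The three reacting atoms, C4, H4 and C1, make a ring of three atoms at the saddle point. What stays is still a four-membered ring, now with C4 drawn with a negative formal charge and O9 with a positive one, and O9-C4 rises to a double bond.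

Now we need an energy, and a convention for it: unless something else is named, an energy here is an electronic energy at B3LYP-D3(BJ)/def2-SVP in the gas phase, and a barrier is counted from the minimum at the reactant end of the path. How high is the climb to this saddle point? The calculation gives a barrier of 88.5 kcal/mol in electronic energy above the minimum at the reactant end of the path at B3LYP-D3(BJ)/def2-SVP in the gas phase. And where does the path end? For the product side we get a reaction energy of 67.1 kcal/mol in electronic energy between the minima at the two ends of the path at B3LYP-D3(BJ)/def2-SVP in the gas phase.

That barrier belongs to the level that found the saddle point and the minima on both sides. How much does it move when we change the level and keep those structures? We go through the functionals one by one. We begin with the same functional and basis set, minus the dispersion term, and the calculation gives a barrier of 88.5 kcal/mol in electronic energy above the minimum at the reactant end of the path at B3LYP/def2-SVP//B3LYP-D3(BJ)/def2-SVP in the gas phase. Against our starting value, going from B3LYP-D3(BJ)/def2-SVP to B3LYP/def2-SVP//B3LYP-D3(BJ)/def2-SVP, in electronic energy in the gas phase, moves the barrier, counted from the minimum at the reactant end of the path, by 0.1 kcal/mol, which counts as about the same. The end of the path comes with a reaction energy of 65.9 kcal/mol in electronic energy between the minima at the two ends of the path at B3LYP/def2-SVP//B3LYP-D3(BJ)/def2-SVP in the gas phase.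

Next we change both functional and basis set, and the calculation gives a barrier of 93.7 kcal/mol in electronic energy above the minimum at the reactant end of the path at M06-2X/def2-TZVP//B3LYP-D3(BJ)/def2-SVP in the gas phase. Here going from B3LYP-D3(BJ)/def2-SVP to M06-2X/def2-TZVP//B3LYP-D3(BJ)/def2-SVP, in electronic energy in the gas phase, raises the barrier, counted from the minimum at the reactant end of the path, by 5.2 kcal/mol. For the products it gives a reaction energy of 66.3 kcal/mol in electronic energy between the minima at the two ends of the path at M06-2X/def2-TZVP//B3LYP-D3(BJ)/def2-SVP in the gas phase.

One functional is left on our board, in that same second basis set, and with it the calculation gives a barrier of 93.1 kcal/mol in electronic energy above the minimum at the reactant end of the path at ωB97M-V/def2-TZVP//B3LYP-D3(BJ)/def2-SVP in the gas phase. The product side comes with a reaction energy of 64.0 kcal/mol in electronic energy between the minima at the two ends of the path at ωB97M-V/def2-TZVP//B3LYP-D3(BJ)/def2-SVP in the gas phase. As for the shift, going from B3LYP-D3(BJ)/def2-SVP to ωB97M-V/def2-TZVP//B3LYP-D3(BJ)/def2-SVP, in electronic energy in the gas phase, raises the barrier, counted from the minimum at the reactant end of the path, by 4.6 kcal/mol.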